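`Br[C:5]#[N+:1][O-:7].CC(C)(C)[C:3](c1ncco1)=[S:4]>>CC(C)(C)[C@@:3]1(c2ncco2)[O:7][N:1]=[C:5](Br)[S:4]1`

`Cl[C:5]#[N+:1][O-:7].CC(C)(C)[C:3](c1ncco1)=[S:4]>>CC(C)(C)[C@:3]1(c2ncco2)[O:7][N:1]=[C:5](Cl)[S:4]1`

The two reactions shown share their class: either one, taken from left to right as drawn, is a 1,3-dipolar cycloaddition of a nitrile oxide to a thiocarbonyl group.

In both reactions the same thiocarbonyl compound stands on the left: C3 carries a tert-butyl group and an oxazole ring, and is double-bonded to S4. Its partner on the left of the bromo member and of the chloro member is a nitrile oxide, a chain of C5, N1 and O7, with C5 triple-bonded to N1, a positive formal charge on N1 and a negative one on O7.

On the right each member has one molecule, built around a five-membered ring of C3, O7, N1, C5 and S4. The right-hand side has two bonds that the left-hand side lacks: C5-S4 forms, joining the carbon end of the nitrile oxide to the sulfur, and O7-C3 forms, joining its oxygen end to the thiocarbonyl carbon. S4-C3 drops to a single bond. C5-N1 is triple on the left and double on the right. The two formal charges are gone from the right-hand side.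

The one group that is changed is the halogen on C5: bromine in the bromo member, chlorine in the chloro member. On the left-hand side it is bonded to C5, the nitrile oxide carbon, an atom whose bonds change. On the right-hand side it stands on that same atom, now a ring atom bonded to S4 and double-bonded to N1.

What is compared throughout is the reaction energy at B3LYP-D3(BJ)/def2-SVP in the gas phase; the same structures, optimised at B3LYP-D3(BJ)/def2-SVP, are used for both kinds of energy, and the harmonic frequencies come from that level; both reaction energies are defined alike: the difference between the separate, relaxed molecules of the two sides, with the left-hand side subtracted; two reaction energies within 1.0 kcal/mol of each other are too close to call; otherwise the more negative one is named as the lower; the conditions behind a free energy are an ideal gas at 1 atm for each molecule, and 298.15 K; two molecules end as one in both reactions: translation and rotation are given up for vibration, a loss of entropy that the free energy counts and the electronic energy does not.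

The reaction energies in electronic energy are -43.0 kcal/mol (the bromo member) and -45.6 kcal/mol (the chloro member), so that the chloro member lies 2.6 kcal/mol lower.

The bromo member's reaction energy in free energy amounts to -27.7 kcal/mol, the chloro member's to -28.6 kcal/mol; with a difference of 0.9 kcal/mol no lower member is named.

Subtracting the bromo member's reaction energy from the chloro member's gives the energy of a formal exchange: the chloro member's reaction forwards, the bromo member's backwards.

As the kind of energy changes, the bromo member's reaction energy shifts by +15.3 kcal/mol, the chloro member's by +17.0 kcal/mol; the difference was -2.6 kcal/mol and becomes -0.9 kcal/mol: a change of 1.7 kcal/mol.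

Within the class (83 counted pairs from 59 reactions), a reaction energy shifts by 16.4 kcal/mol in the median, a difference by 0.8 kcal/mol (sizes only); eight in ten differences change by 1.0 kcal/mol at most; ranking is possible in electronic energy for 55 pairs: in free energy the ranking comes out the same in 53, opposite in none, too close to call in 2; that count includes this pair.

For one more pair from the class, no correction is applied: the difference in electronic energy is taken over in free energy, and eight times out of ten that misses by 1.0 kcal/mol or less; the ranking is kept in 53 of 55 ranked pairs; single reaction energies are shifted at least twice as much, 16.4 kcal/mol against 0.8 kcal/mol in the median; the counts compare one setting with the other and give no verdict on the harmonic treatment.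

This pair's own difference changes by 1.7 kcal/mol between the two settings, outside the rule's 1.0 kcal/mol; and a ranking is possible in electronic energy (the chloro member lower) but not in free energy.

How often such an estimate holds was counted on some computed cases of the class; for further cases it may hold less often.

B3LYP-D3(BJ)/def2-SVP puts the electronic reaction energies too high: on the same geometries ωB97M-V/def2-TZVP gives -52.1 kcal/mol for the bromo member and -54.8 kcal/mol for the chloro member.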